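The drawn structures come first: `[CH:3](=[CH:7]\C(OCC)=O)/c1ccncc1-c1cc2ccccc2cc1.[CH:2]1[CH:9]=[CH:6]C[CH:4]=1>>[CH:2]1=[CH:9][C@@H:6]2C[C@H:4]1[C@H:3](c1c(-c3cc4c(cc3)cccc4)cncc1)[C@H:7]2C(=O)OCC`. What can be read from them? C7 carries the ester group. C3 carries the pyridine ring, and that ring bears a naphthyl group on the carbon next to the point of attachment. C4 and C6 are the two carbons of the cyclopentadiene bonded to its methylene carbon. Two bonds must form, C3-C4 and C7-C6. C7-C3, C4-C2 and C9-C6 each drop to a single bond, and C2-C9 rises to a double bond.

As drawn, the step is a Diels-Alder reaction.

Two things have to be known, and the drawing gives neither: how high the barrier stands, and how long the two new bonds are at the transition state. What can be argued before any number appears?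

The forecaster was shown the structures, the bonds that change, the method and the questions, and no number. The forecaster reasoned that the ester group would polarise the alkene and make C3 the more electrophilic end. That alone should bring C3-C4 ahead of C7-C6. The forecaster argued that the pyridine ring would pull the other way and make C7 the beta position of a vinylpyridine. It expected these competing effects to leave only mild asynchronicity, with C3-C4 slightly shorter than C7-C6. For the barrier, the forecaster reasoned that a second substituent on the alkene would cost conjugation. The electron-poor pyridine ring should recover part of that cost. The forecaster argued that dispersion contacts between the large ring system and the diene would stabilise the reactant pair. Some of those contacts should be lost at the saddle point, and that should raise the barrier further.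

Each of these claims needs a number behind it.

Barriers are counted from the complex of the two partners, in gas-phase electronic energy. OrbMol v2 (a neural network potential) produced both geometries and energies. The potential mimics ωB97M-V/def2-TZVPD. A small network taught on like steps at the potential's target DFT level corrected both geometries and energies.

What separates the two sides of the step? The calculation puts it at a reaction energy of -21.0 kcal/mol, from start to end of the path. And how high is the climb to the saddle point? This step has a 19.3 kcal/mol barrier. The blind forecast of 19.0 kcal/mol for the barrier turned out 0.3 kcal/mol too low. The barrier counts from one arrangement and conformer of the partners, and a lower one may exist.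

Energies say nothing about the bonds themselves, so those need their own measure. GFN2-xTB supplied charges and Wiberg bond orders. The two new bonds show a C3-C4 bond order of 0.32 in the transition state and a C7-C6 bond order of 0.32. The old alkene bond has a C7-C3 bond order of 1.42. Within the cyclopentadiene the computed structure has a C4-C2 bond order of 1.45, a C2-C9 bond order of 1.41 and a C9-C6 bond order of 1.45.

Which partner gives up charge? The cyclopentadiene has given up electron density at the transition state, and the substrate has taken up electron density at the transition state.

A distance needs a scale. For that scale, the calculation returns C3-C4 measuring 1.57 Å at the path's product end and C7-C6 at 1.57 Å in the path's last minimum. Against it stands C3-C4 at 2.19 Å in the transition state. The forecast of 2.19 Å for C3-C4 turned out right to the printed digit.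

And the other new bond? C3-C4 at the saddle point, 2.19 Å, and C7-C6, 2.20 Å, are about the same. The blind forecast of 2.27 Å for C7-C6 in the transition state proved 0.07 Å too long. The carbonyl group on the alkene lies away from the diene (exo), and the other approach is not told here.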